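`C[CH:5]=[C:8]=O.CCC(C)=[C:6]=[O:1]`

Notes to self, reading the drawing. C5 carries one methyl group and one hydrogen, and next to it stands C8, which carries a single terminal oxygen. C6 carries O1 and no alkyl group of its own; the alkyl groups sit next door, an ethyl group and a methyl group on the carbon double-bonded to C6. Neither O1 nor the oxygen on C8 bears anything else.

So there are two ketenes. One is methylketene, `C[CH:5]=[C:8]=O`, with the chain running from C5 through C8 to its oxygen, double bonds on both sides of C8. The other is ethylmethylketene, `CCC(C)=[C:6]=[O:1]`, with the chain running from the disubstituted carbon through C6 to O1, double bonds on both sides of C6.

Now the reaction, as drawn. C5-C6 forms, joining the methyl-bearing end of methylketene to the central carbon of ethylmethylketene. C8-O1 forms, joining the central carbon of methylketene to the oxygen of ethylmethylketene. C5-C8 drops to a single bond, and C6-O1 drops to a single bond.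

The product is `CC/C(C)=[C:6]1\[C@H:5](C)[C:8](=O)[O:1]1`. It contains a four-membered ring of three carbons and one oxygen. Going round that ring: C6, C5, C8, O1, and back to C6. C8 keeps its own oxygen as a carbonyl group outside the ring, and O1 is the ring oxygen on C8, so this carbon and oxygen pair makes up a cyclic ester.

Where the groups end up: the methyl group and the hydrogen stay on C5, now a ring carbon and the stereocentre of the product. The ethyl group and the methyl group stay on their carbon, which lies outside the ring, still double-bonded to C6. Every atom of both ketenes is in this one product.

For this reaction's class there is a card, counted over 44 reactions that we computed ourselves; as drawn, each is a [2+2] cycloaddition of two ketenes to a 4-alkylidene beta-lactone (the diketene type), and each has a path that joins its two ends; all of them pair ketene or a monosubstituted ketene with a disubstituted ketene, and have 8 to 10 non-hydrogen atoms in all. A barrier counts from the separated molecules; all energies are electronic, at ωB97M-V/def2-TZVP//B3LYP-D3(BJ)/def2-SVP in the gas phase. On the card the middle eight tenths of the barriers run from 9.5 kcal/mol to 20.2 kcal/mol, around a median of 15.7 kcal/mol. As an estimate for a member left out, the median of the others has a mean absolute error of 3.5 kcal/mol; for 43% of the members it lies within two kcal/mol. The card's estimate for this reaction, made without it, comes to 15.5 kcal/mol. Computed for this reaction itself, the barrier is 20.1 kcal/mol. That lies at the upper edge of the span of the card's middle eight tenths. At 4.6 kcal/mol too low, the estimate's miss is larger than the card's mean error of 3.5 kcal/mol. At the saddle point, C5-C6: between 1.63 Å and 2.05 Å in eight of ten of the card's reactions, 1.92 Å by the card's estimate, 1.61 Å in the calculation; C8-O1: between 2.18 Å and 2.51 Å in eight of ten of the card's reactions, 2.42 Å by the card's estimate, 2.43 Å in the calculation. As judged by how far its bonds have changed, the saddle point is central.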